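`COc1cccc([C:5]#[N+:1][O-:4])c1.CO[C:3]#[CH:8]`

I need two new bonds here, C5-C3 and O4-C8, in `COc1cccc([C:5]#[N+:1][O-:4])c1.CO[C:3]#[CH:8]>>COc1cccc(-[c:5]2[n:1][o:4][cH:8][c:3]2OC)c1`. Nothing is drawn as breaking. The step drawn here, read from left to right, is a 1,3-dipolar cycloaddition of a nitrile oxide to an alkyne.

I read the left side now. In the nitrile oxide, a benzene ring with a methoxy group on it is bonded to C5. C5 is triply bonded to N1. N1 carries a formal plus charge and O4 a formal minus charge. So I have a chain of three atoms, C5, N1 and O4, and its two ends are C5 and O4.

Next, the alkyne. C3 and C8 are joined by a triple bond. C3 carries a methoxy group. C8 carries one hydrogen.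

Now the right side. I walk round the new ring: C5, N1, O4, C8, C3, and back to C5. That makes five ring atoms. The benzene ring stays on C5, the methoxy group stays on C3, and the hydrogen stays on C8. So C5 is joined to C3, and O4 is joined to C8. The drawn ring carries no formal charges.

I have the map. I want three things from the path: the place of the transition state, the height of its barrier, and the energy between the two ends of the path. I fix my conventions here. Unless something else is named, an energy here is an electronic energy at B3LYP-D3(BJ)/def2-SVP in the gas phase and a barrier is counted from the complex of the two partners. Also, bond orders are Wiberg bond orders in the IAO basis and charges are IAO charges.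

Where do C5-C3 and O4-C8 stand near the start of the stretch?
At 3% of the stretch of the path in which the bonds change, the electronic energy at B3LYP-D3(BJ)/def2-SVP in the gas phase is 15.9 kcal/mol above the complex of the two partners, with C5-C3 at 2.51 Å (bond order 0.07), O4-C8 at 2.51 Å (0.07).

I move on to the saddle point. Where does the transition state lie? The transition state lies at 25% of the stretch of the path in which the bonds change. How far have the bond changes come there? Judged by how far the bond changes have come at the transition state, 20% on average (under 40% early, over 60% late), the transition state is early; the per cent of the stretch says where it lies on the way, which is another measure. How high is the barrier? The climb comes out as a 20.3 kcal/mol barrier in electronic energy above the complex of the two partners at B3LYP-D3(BJ)/def2-SVP in the gas phase. Right beside it stands a 22.9 kcal/mol barrier in electronic energy above the complex of the two partners at ωB97M-V/def2-TZVP//B3LYP-D3(BJ)/def2-SVP in the gas phase. The path runs in one stage.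

I take C5-C3 and O4-C8 again, toward the close of the stretch. At 99% of the stretch of the path in which the bonds change, the electronic energy at B3LYP-D3(BJ)/def2-SVP in the gas phase is 62.0 kcal/mol below the complex of the two partners, with C5-C3 at 1.51 Å (bond order 1.11), O4-C8 at 1.45 Å (1.05). The path goes on beyond the point at 99% of that stretch: the energy there is still 13.5 kcal/mol above the minimum at the product end of the path. The calculation gives a reaction energy of -75.5 kcal/mol in electronic energy between the minima at the two ends of the path at B3LYP-D3(BJ)/def2-SVP in the gas phase.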